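How high is the barrier of the step `CO[C:7]1=[CH:5][C@H:8](C[Si](C)(C)C)[C:4]1=O>>CO[C:7](/[CH:5]=[CH:8]\C[Si](C)(C)C)=[C:4]=O` at each of several levels of theory, when all of them use one set of geometries?

In the four-membered ring of the reactant, C7 carries a methoxy group, and C8 carries a trimethylsilylmethyl group and one hydrogen. C5 is bonded to both of these atoms and bears one hydrogen. C4 is the carbonyl carbon, bonded to both C7 and C8. Comparing the two sides of the reaction gives the bond changes. C4-C8 breaks, which leaves an open chain. C4-C7 rises to a double bond, and C4 keeps its oxygen. C5-C8 rises to a double bond, and C7-C5 drops to a single bond. The methoxy group stays on C7, and the trimethylsilylmethyl group stays on C8.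

The step drawn here, read from left to right, is an electrocyclic ring opening of a cyclobutenone to a vinylketene.

The saddle point and the minima on both sides were optimised at B3LYP-D3(BJ)/def2-SVP, and every other level is a single point on those geometries. Three questions are open. What barrier does each level give? What reaction energy does each level give? How far does each barrier stand from that of the geometry's own level?

Unless something else is named, an energy here is an electronic energy at B3LYP-D3(BJ)/def2-SVP in the gas phase, and a barrier is counted from the reactant at its lowest located minimum. The geometry's own level gives the step a barrier in electronic energy above the reactant at its lowest located minimum at B3LYP-D3(BJ)/def2-SVP in the gas phase that comes to 34.5 kcal/mol. Next in line, the same saddle point carries a barrier in electronic energy above the reactant at its lowest located minimum at B3LYP/def2-SVP//B3LYP-D3(BJ)/def2-SVP in the gas phase that comes to 35.5 kcal/mol. With another functional and another basis set, the calculation finds a barrier in electronic energy above the reactant at its lowest located minimum at M06-2X/6-311+G(d,p)//B3LYP-D3(BJ)/def2-SVP in the gas phase that comes to 37.8 kcal/mol. Two levels remain, one functional on two basis sets. The first of this pair gives the step a barrier in electronic energy above the reactant at its lowest located minimum at ωB97X-D/def2-SVP//B3LYP-D3(BJ)/def2-SVP in the gas phase that comes to 41.1 kcal/mol. On the second basis set, the saddle point has a barrier in electronic energy above the reactant at its lowest located minimum at ωB97X-D/def2-TZVP//B3LYP-D3(BJ)/def2-SVP in the gas phase that comes to 39.1 kcal/mol.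

Now the reaction energies, in the same order of levels. The ring and the open chain are separated by a reaction energy in electronic energy between the separate, relaxed molecules of the two sides at B3LYP-D3(BJ)/def2-SVP in the gas phase that comes to 10.0 kcal/mol. Next stands a reaction energy in electronic energy between the separate, relaxed molecules of the two sides at B3LYP/def2-SVP//B3LYP-D3(BJ)/def2-SVP in the gas phase that comes to 11.1 kcal/mol. Then comes a reaction energy in electronic energy between the separate, relaxed molecules of the two sides at M06-2X/6-311+G(d,p)//B3LYP-D3(BJ)/def2-SVP in the gas phase that comes to 10.7 kcal/mol. The remaining pair of levels gives a reaction energy in electronic energy between the separate, relaxed molecules of the two sides at ωB97X-D/def2-SVP//B3LYP-D3(BJ)/def2-SVP in the gas phase that comes to 15.5 kcal/mol and a reaction energy in electronic energy between the separate, relaxed molecules of the two sides at ωB97X-D/def2-TZVP//B3LYP-D3(BJ)/def2-SVP in the gas phase that comes to 12.8 kcal/mol.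

How far, then, does each barrier stand from the one on the geometry's own level? The dispersion term comes first: at B3LYP-D3(BJ)/def2-SVP, in electronic energy, the D3(BJ) dispersion term moves the barrier, counted from the reactant at its lowest located minimum, by 1.0 kcal/mol, which counts as about the same. For the next level in the order, set against B3LYP-D3(BJ)/def2-SVP, M06-2X/6-311+G(d,p)//B3LYP-D3(BJ)/def2-SVP raises the barrier, counted from the reactant at its lowest located minimum, by 3.2 kcal/mol, both in electronic energy in the gas phase. On the first basis set of the remaining pair, set against B3LYP-D3(BJ)/def2-SVP, ωB97X-D/def2-SVP//B3LYP-D3(BJ)/def2-SVP raises the barrier, counted from the reactant at its lowest located minimum, by 6.5 kcal/mol, both in electronic energy in the gas phase. The pair closes with the second basis set: set against B3LYP-D3(BJ)/def2-SVP, ωB97X-D/def2-TZVP//B3LYP-D3(BJ)/def2-SVP raises the barrier, counted from the reactant at its lowest located minimum, by 4.6 kcal/mol, both in electronic energy in the gas phase.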